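How far does the barrier of this step depend on the kind of calculation, and what do I allow for on a next step of its kind?

Let us start with what sits at the reacting atoms in the drawing: `C1CC([C:9]([CH:7]=[C:1]=[O:3])=[O:10])C1.CO[C:5]#[CH:2]>>CO[c:5]1[o:10][c:9](C2CCC2)[cH:7][c:1](=[O:3])[cH:2]1`.

As drawn, from left to right, this step is a [4+2] cycloaddition of an alpha-oxoketene with an alkyne to a 4H-pyran-4-one.

Take the left molecule slowly. In the alpha-oxoketene, C1 stands in the middle of a cumulated chain, with a double bond to O3 on one side and a double bond to C7 on the other. C7 bears one hydrogen and is joined by a single bond to C9. C9 is a ketone carbon: it holds O10 by a double bond, and its remaining bond goes to a cyclobutane ring, which is the same four-membered ring on both sides of the arrow.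

Now the partner. In the alkyne, C5 and C2 share a triple bond. C5 bears a methoxy group through its oxygen, and C2 bears one hydrogen.

Two bonds form in this step. O10-C5 is a new bond, from the ketone oxygen to the methoxy-bearing end of the alkyne. C1-C2 is the other new bond, from the middle of the ketene chain to the hydrogen-bearing end. The bonds between them are redrawn. O10-C9 drops to a single bond, and C9-C7 rises to a double bond. C7-C1 drops to a single bond. C5-C2, a triple bond in the alkyne, is drawn as a double bond in the product. O3-C1 is drawn as a double bond on both sides of the arrow.

What is new in the product is a six-membered ring holding one oxygen, O10, set between C5 and C9, with C1 as its carbonyl carbon.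

The geometries come from B3LYP-D3(BJ)/def2-SVP; the barriers, electronic energies in the gas phase, count from the separated molecules.

At B3LYP-D3(BJ)/def2-SVP this step's barrier is 2.9 kcal/mol, at B3LYP-D3(BJ)/def2-TZVP 6.8 kcal/mol: a move by +3.9 kcal/mol.

Over 127 steps of the class, computed alike, that change has a median of +3.4 kcal/mol; its middle eight tenths run from +2.9 kcal/mol to +4.1 kcal/mol: this step lies inside that span.

What to allow for on a next step of this class computed alike: 0.7 kcal/mol around the barrier at B3LYP-D3(BJ)/def2-SVP with the class's median added, as in eight of ten or more of these steps.

For this step the sum is 6.3 kcal/mol and the barrier at B3LYP-D3(BJ)/def2-TZVP 6.8 kcal/mol: 0.5 kcal/mol apart, within the allowance; without the median added the miss is 3.9 kcal/mol; this step is itself among the 127 steps counted.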